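`C[n:8]1[n:3][n:9][c:7](-c2ccc(-c3ncco3)cc2)[n:4]1`

Take the five-membered ring first, the way you would at the board. A methyl group sits on N8, and C7 carries a benzene ring with an oxazole ring at its para position. N3, N9 and N4 bear no group at all. Here is the step as drawn: `C[n:8]1[n:3][n:9][c:7](-c2ccc(-c3ncco3)cc2)[n:4]1>>C[N-:8][N+:4]#[C:7]c1ccc(-c2ncco2)cc1.[N:3]#[N:9]`.

As drawn, from left to right, this step is a loss of dinitrogen from a 2,5-disubstituted tetrazole to a nitrile imine.

Which bonds must go? Two break, C7-N9 and N8-N3, and N3 and N9 leave as dinitrogen. N4 stays bound to both N8 and C7.

What would you expect from the structures alone? The forecaster reasoned that tearing open the ring would dominate the barrier. The forecaster thought the benzene ring on C7 would help a little and that the oxazole was too remote to matter much. The methyl group on N8 should have little influence. Now the sequence of events. The forecaster judged N8-N3 to be the weaker of the two breaking bonds. It reasoned that the lone pair on N8 could push toward N4 as N8-N3 stretched. It expected N8-N3 to lengthen first, with C7-N9 following as the dinitrogen swung away. The forecaster pictured a central transition state with both bonds partly broken. The path should run in one stage through a single transition state and pass no intermediate.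

Now follow the atoms along the path. The level is B3LYP-D3(BJ)/def2-SVP in the gas phase and the energies are given in electronic energy, unless something else is named; a barrier is counted from the minimum at the reactant end of the path. Charges are IAO charges and bond orders are Wiberg bond orders in the IAO basis.

Put your finger on N8-N3 and C7-N9: 23% into the stretch of the path in which the bonds change, the electronic energy at B3LYP-D3(BJ)/def2-SVP in the gas phase stands at 28.5 kcal/mol above the minimum at the reactant end of the path; C7-N9 is 1.41 Å long (bond order 1.13), N8-N3 is 1.81 Å long (0.75).

Where does the transition state lie? The transition state lies at 55% of the stretch of the path in which the bonds change. As for its position, the blind forecast that the transition state would be central does not hold: judged by how far the bond changes have come at the transition state, 69% on average (under 40% early, over 60% late), the transition state is late; the per cent of the stretch says where it lies on the way, which is another measure.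

Do the bonds change together or one after the other? The blind forecast that N8-N3 would change before C7-N9 along the path has the numbers leaning for it: they put N8-N3 ahead, though not by enough on every measure for a firm call.

And the overall shape of the path? The forecast that the path would run in one stage holds: along the path the bonds change in one stage.

How high is the barrier? The calculation gives a barrier of 52.0 kcal/mol in electronic energy above the minimum at the reactant end of the path at ωB97M-V/def2-TZVP//B3LYP-D3(BJ)/def2-SVP in the gas phase. The path's own profile has a barrier of 43.9 kcal/mol in electronic energy above the minimum at the reactant end of the path at B3LYP-D3(BJ)/def2-SVP in the gas phase. The blind forecast of 40.0 kcal/mol for the barrier in electronic energy above the minimum at the reactant end of the path at B3LYP-D3(BJ)/def2-SVP in the gas phase lies 3.9 kcal/mol under the calculated value.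

Return to N8-N3 and C7-N9 once more: 97% into the stretch of the path in which the bonds change, the electronic energy at B3LYP-D3(BJ)/def2-SVP in the gas phase stands at 31.9 kcal/mol above the minimum at the reactant end of the path; C7-N9 is 2.43 Å long (bond order 0.08), N8-N3 is 2.56 Å long (0.07).

The point at 97% of that stretch is not the path's end: its energy stands 6.7 kcal/mol above the minimum at the product end of the path. The step has a reaction energy in electronic energy between the minima at the two ends of the path at B3LYP-D3(BJ)/def2-SVP in the gas phase that comes to 25.2 kcal/mol.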